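Let us begin with the bonds in `CC(C)(C)[N+:8](=[CH2:5])[C-:1](C#N)[C:7](C)=[O:2]>>CC(C)(C)[N:8]1[CH2:5][O:2][C:7](C)=[C:1]1C#N`: C5-O2 is the new bond, and it is the one bond that forms as drawn. No bond is lost outright. N8-C5 drops to a single bond, C7-O2 drops to a single bond, and C1-C7 rises to a double bond. Look at what each atom carries. N8 bears the tert-butyl group, C1 bears the cyano group, and C7 bears the methyl group and O2. On the left, the drawing has a formal plus on N8 and a formal minus on C1. On the right, the formal charges are gone and the product holds a five-membered ring. As drawn, from left to right, this step is a ring closure of an acyl azomethine ylide to a 4-oxazoline.

Now let us put the open questions on the board. How high is the saddle point between these two ends? One saddle point can carry several numbers, all of them correct. Which of them do we call the barrier, and how far apart do they stand?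

We need a convention before we write anything down: unless the sentence names something else, read every energy as electronic energy at ωB97M-V/def2-TZVP on geometries from B3LYP-D3(BJ)/def2-SVP in the gas phase and every barrier as measured from the reactant at its lowest located minimum. We start from the bare electronic energy, and for this saddle point the calculation finds a barrier of 1.7 kcal/mol in electronic energy above the reactant at its lowest located minimum at ωB97M-V/def2-TZVP//B3LYP-D3(BJ)/def2-SVP in the gas phase.

What do the vibrations do to that number? Zero-point energy is the vibrational energy that a molecule retains even in its lowest vibrational state. With this term included, we write a barrier of 1.5 kcal/mol in electronic energy with zero-point energy above the reactant at its lowest located minimum at ωB97M-V/def2-TZVP//B3LYP-D3(BJ)/def2-SVP in the gas phase.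

Enthalpy is the next kind on our list, and here we have a barrier of 1.1 kcal/mol in enthalpy above the reactant at its lowest located minimum at ωB97M-V/def2-TZVP//B3LYP-D3(BJ)/def2-SVP in the gas phase. What does that step look like as a shift? Going from electronic energy to enthalpy at B3LYP-D3(BJ)/def2-SVP in the gas phase moves the barrier, counted from the reactant at its lowest located minimum, by 0.6 kcal/mol: the two values count as about the same.

Let us move on to free energy, where the board now shows a barrier of 1.8 kcal/mol in free energy (harmonic, 1 atm) above the reactant at its lowest located minimum at ωB97M-V/def2-TZVP//B3LYP-D3(BJ)/def2-SVP in the gas phase. Then comes the treatment of low modes, and with it we write a barrier of 1.8 kcal/mol in free energy (low modes after Grimme, 1 atm) above the reactant at its lowest located minimum at ωB97M-V/def2-TZVP//B3LYP-D3(BJ)/def2-SVP in the gas phase.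

The standard state remains. With the harmonic treatment, the calculation has a barrier of 1.8 kcal/mol in free energy (harmonic, 1 M) above the reactant at its lowest located minimum at ωB97M-V/def2-TZVP//B3LYP-D3(BJ)/def2-SVP in the gas phase. With the low modes treated as before, we note a barrier of 1.8 kcal/mol in free energy (low modes after Grimme, 1 M) above the reactant at its lowest located minimum at ωB97M-V/def2-TZVP//B3LYP-D3(BJ)/def2-SVP in the gas phase. And as a shift? Going from electronic energy to free energy (harmonic, 1 M) at B3LYP-D3(BJ)/def2-SVP in the gas phase moves the barrier, counted from the reactant at its lowest located minimum, by 0.1 kcal/mol: the two values count as about the same.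

Where does the step lead? The path ends with a reaction energy of -15.0 kcal/mol in electronic energy between the minima at the two ends of the path at ωB97M-V/def2-TZVP//B3LYP-D3(BJ)/def2-SVP in the gas phase. The same two minima show a reaction energy of -8.5 kcal/mol in electronic energy between the minima at the two ends of the path at B3LYP-D3(BJ)/def2-SVP in the gas phase.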